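The bonds at issue in `COC(=O)[C@H]1[C@H](C(F)(F)F)[C@@H:6]2[N:8]=[N:9][C@@:7]1(C)[N:1]=[N:2]2>>COC(=O)[C@H]1[C@H](C(F)(F)F)[CH:6]=[N:8][N:9]=[C:7]1C.[N:2]#[N:1]` are C7-N1 and N2-C6: both break, and the drawing shows no new link between atoms that were apart.

The step drawn here, read from left to right, is a retro-Diels-Alder loss of dinitrogen from the bicyclic adduct of an azine and an alkene.

The bridgehead carbons C6 and C7 are tied to each other by three bridges: N1 and N2, N8 and N9, and the two carbons bearing the ester and trifluoromethyl groups. C7 also carries the methyl group. The bridge of N1 and N2 leaves as dinitrogen. What remains is a six-membered ring of four carbons and two nitrogens. In the drawn products, C6-N8 and C7-N9 rise to double bonds, N1-N2 rises to a triple bond, and N8-N9 drops to a single bond.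

How high is the barrier to this step? Which number deserves that name, when one saddle point can be quoted in several kinds of energy? And from which zero is the count taken?

What follows is electronic energy at ωB97M-V/def2-TZVP on geometries from B3LYP-D3(BJ)/def2-SVP in the gas phase wherever nothing else is named, with each barrier counted from the reactant at its lowest located minimum. For this adduct, the calculation gives a barrier in electronic energy above the reactant at its lowest located minimum at ωB97M-V/def2-TZVP//B3LYP-D3(BJ)/def2-SVP in the gas phase that comes to 11.6 kcal/mol.

Zero-point energy is the next term to enter. With it, the saddle point carries a barrier in electronic energy with zero-point energy above the reactant at its lowest located minimum at ωB97M-V/def2-TZVP//B3LYP-D3(BJ)/def2-SVP in the gas phase that comes to 9.8 kcal/mol. Seen as a shift, going from electronic energy to electronic energy with zero-point energy at B3LYP-D3(BJ)/def2-SVP in the gas phase lowers the barrier, counted from the reactant at its lowest located minimum, by 1.8 kcal/mol.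

The enthalpy of activation is the heat content of the saddle point minus that of the reactant, each with its vibrational, rotational and translational terms added to the electronic energy. For the enthalpy, the step has a barrier in enthalpy above the reactant at its lowest located minimum at ωB97M-V/def2-TZVP//B3LYP-D3(BJ)/def2-SVP in the gas phase that comes to 10.0 kcal/mol. Seen as a shift, going from electronic energy to enthalpy at B3LYP-D3(BJ)/def2-SVP in the gas phase lowers the barrier, counted from the reactant at its lowest located minimum, by 1.6 kcal/mol.

Free energy comes next, and the step shows a barrier in free energy (harmonic, 1 atm) above the reactant at its lowest located minimum at ωB97M-V/def2-TZVP//B3LYP-D3(BJ)/def2-SVP in the gas phase that comes to 9.5 kcal/mol. As a shift, going from electronic energy to free energy (harmonic, 1 atm) at B3LYP-D3(BJ)/def2-SVP in the gas phase lowers the barrier, counted from the reactant at its lowest located minimum, by 2.1 kcal/mol. The treatment of the low modes is a further choice, and with it the calculation reports a barrier in free energy (low modes after Grimme, 1 atm) above the reactant at its lowest located minimum at ωB97M-V/def2-TZVP//B3LYP-D3(BJ)/def2-SVP in the gas phase that comes to 9.5 kcal/mol. The standard state remains. The harmonic treatment then gives a barrier in free energy (harmonic, 1 M) above the reactant at its lowest located minimum at ωB97M-V/def2-TZVP//B3LYP-D3(BJ)/def2-SVP in the gas phase that comes to 9.5 kcal/mol. The treatment of the low modes after Grimme gives a barrier in free energy (low modes after Grimme, 1 M) above the reactant at its lowest located minimum at ωB97M-V/def2-TZVP//B3LYP-D3(BJ)/def2-SVP in the gas phase that comes to 9.5 kcal/mol.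

From where is the barrier counted? The reactant here is one molecule, so no complex of two partners enters the count. The minimum at the reactant end of the path is a starting point of its own, and from it the computed saddle point stands at a barrier in electronic energy above the minimum at the reactant end of the path at ωB97M-V/def2-TZVP//B3LYP-D3(BJ)/def2-SVP in the gas phase that comes to 11.6 kcal/mol.

The step has a reaction energy of -39.3 kcal/mol in electronic energy between the minima at the two ends of the path at ωB97M-V/def2-TZVP//B3LYP-D3(BJ)/def2-SVP in the gas phase. The path also shows a reaction energy of -37.4 kcal/mol in electronic energy between the minima at the two ends of the path at B3LYP-D3(BJ)/def2-SVP in the gas phase.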